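`Cc1nc(-c2cc[cH:3][c:10](-[c:4]3[c:5]([CH3:7])ccc[c:8]3[CH3:2])[c:1]2[O:9]C)[nH]c1C`, molecule A, starts at a five-membered ring with two nitrogens and two methyl groups. That ring is bonded to a benzene ring, and a walk round this benzene ring through C1 reaches C10, where the bond C10-C4 leads to a second benzene ring. `CN1CCN(c2ccc(Nc3c(=O)[nH][cH:15][c:17](-[c:18]4[cH:14]ccc(Nc5ncnc6ccccc56)[c:16]4[CH3:11])[c:13]3C)nc2)CC1`, molecule B, starts at the methyl group on a piperazine ring. The piperazine is bonded to a pyridine ring, and an amino nitrogen links the pyridine to a six-membered ring holding a carbonyl group and a ring nitrogen with its hydrogen. From C17 of that ring, the bond C18-C17 leads to a benzene ring, which carries a quinazoline through a second amino nitrogen.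

The origin of the structures and energies is the neural network potential OrbMol v2. The exam asks about one motion in these two frames. In each the step is a turn about the bond between two aromatic rings, by way of the flat form. Both axes join six-membered rings, and four ring carbons flank each axis. The difference at the moving part lies in what those carbons carry: molecule A has one hydrogen among them, and molecule B has two. Each ring must carry its flanking atoms past those of the other ring, and the groups on them meet in the plane of the passage.

Take molecule A first. Next to the axis of molecule A, C5 bears a methyl group, C8 bears a methyl group, C1 bears a methoxy group and C3 bears a hydrogen. Which atoms meet in the plane? At the top of the barrier C1 of molecule A faces C8 and C3 faces C5. At the top of the barrier the twist of one ring against the other of molecule A comes to 9°; it is about 70° in the starting form and about 70° in the final form. At the top of the barrier the torsion angle C1-C10-C4-C5 of molecule A comes to 177°. Atom H2 sits on the methyl carbon at C8, and atom O9 is the oxygen on C1. On the edge where C1 of molecule A faces C8, the closest contact at the top of the barrier is O9···H2 at 2.29 Å. Atom H3 sits directly on C3, and atom H7 sits on the methyl carbon at C5. At the top of the barrier, where C3 of molecule A meets C5, H3···H7 is down to 1.94 Å. The frame itself also gives way at the axis. In the starting form the angle C1-C10-C4 of molecule A is 121°, at the top of the barrier 128°, in the final form 121°. C10-C4 of molecule A reads 1.52 Å at the top of the barrier, against 1.49 Å in the starting form and 1.49 Å in the final form. Gas-phase electronic energy is meant, measured from the starting form. The computation shows a barrier of 33.6 kcal/mol for molecule A. A single starting conformer stands behind each barrier. The end of molecule A lies at 0.0 kcal/mol against the start, which counts as level.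

Now take molecule B. Of the four atoms beside the axis of molecule B, C16 bears a methyl group, C14 bears a hydrogen, C13 bears a methyl group and C15 bears a hydrogen. Going through the plane brings C16 of molecule B past C15 and C14 past C13. The angle between the two ring planes of molecule B goes from about 80° in the starting form to 2° at the top of the barrier and to about 80° in the final form. Atom H11 sits on the methyl carbon at C16, and atom H15 sits directly on C15. At the top of the barrier, where C16 of molecule B meets C15, H11···H15 is down to 1.93 Å. The search located a saddle point 17.5 kcal/mol above the start for molecule B. End minus start of molecule B is 0.2 kcal/mol, too little to call one the lower.

Set the two passages side by side. The barrier of molecule A is 16.1 kcal/mol higher than that of molecule B. Return now to the far ends of the two drawings, the five-membered ring of molecule A and the piperazine of molecule B. The molecules differ in more than the groups next to the axis. The path itself deserves one remark. Each molecule has one located saddle point here, and more may exist. One remark on method ends the answer. The potential imitates ωB97M-V with def2-TZVPD.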